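What can be trusted before any calculation? Only the drawing. In `COC(=O)[C:8]1=[C:3](c2cccc(C#N)c2)[N:7](C)[C:2](=[O:6])[C:1]1=[O:10]` a five-membered ring holds C1, C2, N7, C3 and C8. N7 carries a methyl group, C3 an aryl ring with a cyano group, and C8 the ester group. C2 bears O6 and C1 bears O10, so two carbonyl groups sit side by side, with C2 next to N7 and C1 next to C8.

The reaction as drawn is `COC(=O)[C:8]1=[C:3](c2cccc(C#N)c2)[N:7](C)[C:2](=[O:6])[C:1]1=[O:10]>>COC(=O)[C:8](/[C:3](c1cccc(C#N)c1)=[N:7]/C)=[C:1]=[O:10].[C-:2]#[O+:6]`. The step drawn here, read from left to right, is a loss of carbon monoxide from a pyrrole-2,3-dione to an imidoylketene.

What must change? Two bonds break, N7-C2 and C2-C1. On the right of the arrow C2 and O6 stand apart as carbon monoxide, and N7, C3, C8 and C1 remain as an open chain that ends in O10. As drawn, N7-C3 rises to a double bond, C1-C8 rises to a double bond, C2-O6 rises to a triple bond and C8-C3 drops to a single bond.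

The forecaster reasoned that C2-C1 would be the weak bond, with two repelling carbonyl dipoles at its ends. It reasoned that N7-C2 would be a strong amide bond. The forecaster expected C2-C1 to break first and N7-C2 to lengthen only later. It concluded that the path would run in two stages through a central transition state. It judged that losing carbon monoxide from this ring would be accessible with heat but not trivial.

Now to test all that. Energies are given in electronic energy at B3LYP-D3(BJ)/def2-SVP in the gas phase, unless something else is named, and a barrier is counted from the minimum at the reactant end of the path. Throughout, by bond order is meant the Wiberg bond order in the IAO basis.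

Look at N7-C2 and C2-C1 on the way up: where do they stand? At 24% of the stretch of the path in which the bonds change the electronic energy at B3LYP-D3(BJ)/def2-SVP in the gas phase is 29.7 kcal/mol above the minimum at the reactant end of the path, with N7-C2 at 1.67 Å (bond order 0.76), C2-C1 at 1.89 Å (0.64).

Which of the two moves first, C2-C1 or N7-C2? The blind forecast that C2-C1 would change before N7-C2 along the path stays open: the calculation does not settle it.

And the shape of the path? The forecast that the path would run in two stages does not hold: along the path the bonds change in one stage.

Where does the transition state lie? The transition state lies at 55% of the stretch of the path in which the bonds change. As for its place on the path, the blind forecast that the transition state would be central does not hold: judged by how far the bond changes have come, the transition state is late.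

How high is that saddle point? The calculation gives a barrier of 44.7 kcal/mol in electronic energy above the minimum at the reactant end of the path at B3LYP-D3(BJ)/def2-SVP in the gas phase. Beside that figure stands a barrier of 41.7 kcal/mol in electronic energy above the minimum at the reactant end of the path at ωB97M-V/def2-TZVP//B3LYP-D3(BJ)/def2-SVP in the gas phase. The blind forecast of 33.0 kcal/mol for the barrier in electronic energy above the minimum at the reactant end of the path at B3LYP-D3(BJ)/def2-SVP in the gas phase was 11.7 kcal/mol too low.

Past the saddle point, what is left of N7-C2 and C2-C1? At 99% of the stretch of the path in which the bonds change the electronic energy at B3LYP-D3(BJ)/def2-SVP in the gas phase is 39.7 kcal/mol above the minimum at the reactant end of the path, with N7-C2 at 2.53 Å (bond order 0.10), C2-C1 at 2.80 Å (0.03).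

The point at 99% of that stretch is not the path's end: its energy stands 4.9 kcal/mol above the minimum at the product end of the path. The step carries a 34.8 kcal/mol reaction energy in electronic energy between the minima at the two ends of the path at B3LYP-D3(BJ)/def2-SVP in the gas phase. B3LYP-D3(BJ)/def2-SVP puts this step's reaction energy too high: on the same geometries ωB97M-V/def2-TZVP gives +25.3 kcal/mol.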